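`CO[C:3](=[CH2:6])[O:4][CH2:7]/[CH:5]=[CH:1]/CC#N`

Let us start with the bonds. C6-C1 forms and O4-C7 breaks, and that is all the making and breaking there is. We draw the reactant with its labels, `CO[C:3](=[CH2:6])[O:4][CH2:7]/[CH:5]=[CH:1]/CC#N`. C3 carries a methoxy group, a double bond to the methylene carbon C6, and O4. O4 is tied to the methylene carbon C7, then comes C5, then C1, and C1 bears the chain that ends in the cyano group.

Now the other four bonds of the chain. C3-O4 rises to a double bond, which gives the carbonyl of a methyl ester. C7-C5 rises to a double bond, and we get a vinyl group. C6-C3 drops to a single bond. C5-C1 drops to a single bond. C1 becomes a stereocentre, and the product is `C=C[C@@H](CC#N)CC(=O)OC`.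

Going round from C6 through C3, O4, C7 and C5 to C1, we count the reacting atoms. At the saddle point they form a ring of six atoms, and the calculation finds it as a boat.

Before any energy goes on the board we fix our convention: the level is B3LYP-D3(BJ)/def2-SVP in the gas phase and the energies are given in electronic energy, unless something else is named; a barrier is counted from the reactant at its lowest located minimum. The saddle point and the minima on both sides of it are optimised there, and at each of the other levels we take single points on those structures.

What do we want to know? How high is the barrier, and how far does that number depend on the level we name with it? What does the reaction energy do across the same levels?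

We take the shifts one at a time, beginning with the levels that keep the name of our starting one. Computed for this saddle point, in electronic energy in the gas phase, the change from B3LYP-D3(BJ)/def2-SVP to B3LYP/6-31G(d)//B3LYP-D3(BJ)/def2-SVP moves the barrier, counted from the reactant at its lowest located minimum, by 0.4 kcal/mol, which counts as about the same. With the triple-zeta basis set, in electronic energy in the gas phase, the change from B3LYP-D3(BJ)/def2-SVP to B3LYP-D3(BJ)/def2-TZVP//B3LYP-D3(BJ)/def2-SVP lowers the barrier, counted from the reactant at its lowest located minimum, by 1.7 kcal/mol. Next on the board, in electronic energy in the gas phase, the change from B3LYP-D3(BJ)/def2-SVP to M06-2X/6-31G(d)//B3LYP-D3(BJ)/def2-SVP raises the barrier, counted from the reactant at its lowest located minimum, by 6.1 kcal/mol. And for the remaining one, in electronic energy in the gas phase, the change from B3LYP-D3(BJ)/def2-SVP to PBE0-D3(BJ)/def2-SVP//B3LYP-D3(BJ)/def2-SVP raises the barrier, counted from the reactant at its lowest located minimum, by 3.2 kcal/mol.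

Now we write the barriers themselves in one line: the barrier in electronic energy above the reactant at its lowest located minimum in the gas phase, always with the saddle point and the minima on both sides as optimised at B3LYP-D3(BJ)/def2-SVP, comes to 23.3 kcal/mol at B3LYP-D3(BJ)/def2-SVP, 23.8 kcal/mol at B3LYP/6-31G(d), 21.7 kcal/mol at B3LYP-D3(BJ)/def2-TZVP, 29.5 kcal/mol at M06-2X/6-31G(d) and 26.6 kcal/mol at PBE0-D3(BJ)/def2-SVP.

The reaction energies get their own corner of the board. The optimised structures themselves give a reaction energy in electronic energy between the separate, relaxed molecules of the two sides at B3LYP-D3(BJ)/def2-SVP in the gas phase that comes to -35.4 kcal/mol. The single points yield a reaction energy in electronic energy between the separate, relaxed molecules of the two sides at B3LYP/6-31G(d)//B3LYP-D3(BJ)/def2-SVP in the gas phase that comes to -36.0 kcal/mol. Below it we write a reaction energy in electronic energy between the separate, relaxed molecules of the two sides at B3LYP-D3(BJ)/def2-TZVP//B3LYP-D3(BJ)/def2-SVP in the gas phase that comes to -35.7 kcal/mol. Then we have a reaction energy in electronic energy between the separate, relaxed molecules of the two sides at M06-2X/6-31G(d)//B3LYP-D3(BJ)/def2-SVP in the gas phase that comes to -35.6 kcal/mol. The entry that closes the column is a reaction energy in electronic energy between the separate, relaxed molecules of the two sides at PBE0-D3(BJ)/def2-SVP//B3LYP-D3(BJ)/def2-SVP in the gas phase that comes to -36.6 kcal/mol.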